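A: The step as drawn is `c1(c2c(n(c(=O)[nH]c2=O)C[C@H]2CCCO2)[n:6]cc1)-c1ccco1.Fc1ccc(cc1)[CH2:5][Br:7]>>c1[n+:6]([CH2:5]c2ccc(cc2)F)c2c(c(=O)[nH]c(=O)n2C[C@@H]2OCCC2)c(c1)-c1ccco1.[Br-:7]`. In the substrate, N6 is a ring nitrogen bonded to two ring carbons, and it bears no hydrogen. One of those carbons is a fusion carbon of the two six-membered rings. In the fluorobenzyl bromide, C5 is a methylene carbon bonded to Br7 and to the fluorophenyl ring.

B: Which bonds change?

A: N6-C5 forms and C5-Br7 breaks. The product side shows a formal positive charge on N6, next to a bromide anion. The drawing shows a halide displacement at carbon by the ring nitrogen of a pyridine-type heteroarene.

B: How high does the barrier lie, then? And does one number describe this saddle point, or do several?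

A: For the numbers, the measure is gas-phase electronic energy, from the separated molecules, save where noted. OrbMol v2 (a neural network potential) produced both geometries and energies. On that convention the step has a 34.8 kcal/mol barrier above the separate molecules, in electronic energy. The path began from a single starting conformer.

B: What happens when we change the kind of energy?

A: The same saddle point carries a 49.6 kcal/mol barrier above the isolated molecules, in free energy (Grimme's treatment of low modes, 298 K, 1 atm). Set beside the first number, the barrier from the separated molecules rises by 14.8 kcal/mol as free energy takes the place of electronic energy.

B: What does the treatment after Grimme do to the low modes?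

A: Each vibration's entropy lies between that of a harmonic oscillator and that of a free rotor, and the softer the vibration, the closer it comes to the rotor, while zero-point energy and enthalpy stay harmonic.

B: The separate molecules give one zero. Do these two partners offer a second?

A: They do, and the same saddle point then has a 41.2 kcal/mol barrier above the partners' complex, in electronic energy. Put against the first number, counting from the complex of both partners instead of the separate molecules puts 6.4 kcal/mol on the electronic barrier.

B: And in free energy?

A: There the step has a 41.5 kcal/mol barrier above the two partners' complex, in free energy. The potential approximates ωB97M-V in def2-TZVPD.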